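`FC(F)(F)[C:4](=[NH:3])[O:8][CH2:6]/[CH:1]=[CH:5]/C1CC1`

Bonds to track in this step, N3-C5 to make and O8-C6 to break: `FC(F)(F)[C:4](=[NH:3])[O:8][CH2:6]/[CH:1]=[CH:5]/C1CC1>>FC(F)(F)[C:4]([NH:3][C@@H:5](C1CC1)[CH:1]=[CH2:6])=[O:8]`. The step drawn here, read from left to right, is a [3,3]-sigmatropic rearrangement of an allylic imidate to an amide (the Overman type).

Left side, the imidate. C4 carries a trifluoromethyl group, a double bond to N3 and a single bond to O8, and N3 has one hydrogen on it. O8 is bonded to C6, a methylene carbon, and C6 is bonded to C1. C1 and C5 share a double bond, drawn trans, with one hydrogen on each, and C5 also carries a cyclopropyl group.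

Right side, the amide. N3-C5 is the new bond, and O8-C6 is gone, leaving O8 bonded to C4 alone. C4-O8 rises to a double bond and N3-C4 drops to a single bond, which gives the trifluoroacetyl carbonyl on nitrogen. In the carbon chain, C6-C1 rises to a double bond and C1-C5 drops to a single bond. C6 is now the methylene end of a vinyl group, and that vinyl group hangs on C5. C5 is a stereocentre in the product, drawn with one configuration, and its four partners are N3, C1, the cyclopropyl group and a hydrogen.

The energies are electronic, in the gas phase; each reaction energy is taken between the reactant and the product, each at its lowest located minimum; the two levels differ in how the energy is computed, not in the structures: the geometries are those of B3LYP-D3(BJ)/def2-SVP. At B3LYP-D3(BJ)/def2-SVP this step's reaction energy is -18.3 kcal/mol; at B3LYP-D3(BJ)/def2-TZVP it is -15.6 kcal/mol; that is a shift of +2.7 kcal/mol. For this class (279 counted steps), the median shift is +1.6 kcal/mol and eight of ten fall between +0.6 kcal/mol and +2.5 kcal/mol; among those counted, this step lies over that span. On a further step of the class, its reaction energy at B3LYP-D3(BJ)/def2-SVP plus 1.6 kcal/mol stands for the one at B3LYP-D3(BJ)/def2-TZVP; 1.0 kcal/mol is the margin (how far that span reaches from its median); the margin is on the shift between the two levels alone, not on how accurate either level is. On this step: -18.3 kcal/mol plus 1.6 kcal/mol gives -16.7 kcal/mol; the calculation at B3LYP-D3(BJ)/def2-TZVP has -15.6 kcal/mol, 1.1 kcal/mol away, outside the margin.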